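The forecaster could see the two drawn molecules, the product, the list of bonds that change, and the method to be used. It could see no energy, no length and no bond order from the calculation. To fix names: partner A is `[CH2:7]=[N+:6]([O-:2])CC`, which bears O2, N6 and C7, and partner B is `[CH2:3]=[C:9](C)[N+](=O)[O-]`, which bears C3 and C9. The product is `CC[N:6]1[CH2:7][C@:9](C)([N+](=O)[O-])[CH2:3][O:2]1`, a ring of five atoms. On the drawings, O2 carries a formal negative charge and N6 a formal positive one, and C7 is a methylene end. In the other molecule C9 carries a methyl group and the nitro group, and C3 is a methylene end. Two new bonds close the ring, C7-C9 and O2-C3.

The forecaster reasoned that the nitro group on C9 would pull electrons out of the alkene and leave C3 as its electron-poor end. It thought of O2 as the more nucleophilic end of the other molecule, so the contact of O2 with C3 was expected to be tight at the saddle point. The forecaster argued that the two groups on C9 would resist the approach of C7, so that contact was expected to stay long. For the barrier, the forecaster judged that a well-paired nitrone and activated alkene should react easily. It also reasoned that the fully substituted C9 should cost something, and that counting from the complex would add to the climb. With one bond expected tight and the other long, the forecaster concluded that the transition state would look neither like the reactants nor like the product, and its guess was central.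

Now to the optimised saddle point, where the reacting atoms form a ring of five atoms in the exo arrangement. It has a single imaginary frequency of 396i cm-1. The carbon-carbon contact comes out with C7-C9 at 2.26 Å at the transition state. The forecast of 2.42 Å for C7-C9 was 0.16 Å too long. The carbon-oxygen contact is found with O2-C3 at 1.91 Å. On that distance, the forecast of 2.02 Å for O2-C3 was 0.11 Å too long, which counts as a hit.

Lengths alone do not tell a bench chemist how much bond is there, and bond orders help with that. A word on definitions: charges are IAO charges and bond orders are Wiberg bond orders in the IAO basis, at B3LYP-D3(BJ)/def2-SVP. By this count C7-C9 has covered 33% of the way to its product bond order at the transition state, and O2-C3 has covered 47% of the way to its product bond order. Over both, on average the two forming bonds stand at 40% of their change in bond order. As to where the saddle point lies along the way, the blind forecast that the transition state would be central holds: the transition state is central.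

That leaves the height of the climb. The convention is this: barriers are counted from the complex of the two partners; unless something else is named they are given in electronic energy, in the gas phase, at ωB97M-V/def2-TZVP//B3LYP-D3(BJ)/def2-SVP. Counted from the separated molecules, the geometry method itself yields a 2.8 kcal/mol barrier in electronic energy above the separated molecules at B3LYP-D3(BJ)/def2-SVP in the gas phase. The split of that figure into its parts is as follows: the 12.4 kcal/mol of electronic energy to distort partner A, the 12.8 kcal/mol of electronic energy to distort partner B and the electronic interaction energy of -22.4 kcal/mol between them add up to the barrier of 2.8 kcal/mol in electronic energy above the separated molecules at B3LYP-D3(BJ)/def2-SVP in the gas phase. At the far end of the path the ring closure comes with a reaction energy in electronic energy between the minima at the two ends of the path at ωB97M-V/def2-TZVP//B3LYP-D3(BJ)/def2-SVP in the gas phase that comes to -26.5 kcal/mol. From the complex, the calculation gives a 13.9 kcal/mol barrier in electronic energy above the complex of the two partners at ωB97M-V/def2-TZVP//B3LYP-D3(BJ)/def2-SVP in the gas phase. The blind forecast of 13.5 kcal/mol for the barrier in electronic energy above the complex of the two partners at ωB97M-V/def2-TZVP//B3LYP-D3(BJ)/def2-SVP in the gas phase was 0.4 kcal/mol too low, which counts as a hit.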